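`C=[C:4]([OH:9])/[C:8](N)=[C:7](\C)N`

A: Start with the bonds. C7-O9 forms and C4-O9 breaks, so the hydroxyl group leaves C4 and ends up on C7. The reactant is `C=[C:4]([OH:9])/[C:8](N)=[C:7](\C)N` and the product is `C=[C:4]=[C:8](N)[C:7](C)(N)[OH:9]`.

B: And the carbon atoms between the two ends?

A: C8 lies between C4 and C7. In the drawn structures C8-C7 drops to a single bond, and C8-C4 rises to a double bond. In the product C4 carries two double bonds, one to the terminal methylene carbon and one to C8.

B: Then O9 has to reach across C8. What shape does that give the saddle point?

A: At the saddle point the reacting atoms C4, C8, C7 and O9 form a ring of four atoms. C7 keeps its methyl group and its amino group throughout, and it takes O9 as a fourth substituent.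

B: Where were the geometries found?

A: All of them at B3LYP-D3(BJ)/def2-SVP: the saddle point and the minima on both sides. Every other level is a single point on those structures.

B: So the open questions are these. How high is the barrier at the geometry's own level? What do the other levels give for it? What does the dispersion term contribute?

A: A convention before any energy: the level is B3LYP-D3(BJ)/def2-SVP in the gas phase and the energies are given in electronic energy, unless something else is named; a barrier is counted from the minimum at the reactant end of the path.

B: Go on, then, with the barriers.

A: For the migration of O9, on the geometries optimised at B3LYP-D3(BJ)/def2-SVP, the saddle point's and those of the minima on both sides, the barrier in electronic energy above the minimum at the reactant end of the path in the gas phase comes to 70.2 kcal/mol at B3LYP-D3(BJ)/def2-SVP, 70.1 kcal/mol at B3LYP/def2-SVP and 69.7 kcal/mol at ωB97M-V/def2-TZVP.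

B: What about the reaction energies?

A: The geometry's own level yields a reaction energy of 22.7 kcal/mol in electronic energy between the minima at the two ends of the path at B3LYP-D3(BJ)/def2-SVP in the gas phase. With the dispersion term left out, the calculation has a reaction energy of 22.5 kcal/mol in electronic energy between the minima at the two ends of the path at B3LYP/def2-SVP//B3LYP-D3(BJ)/def2-SVP in the gas phase. The third level returns a reaction energy of 18.9 kcal/mol in electronic energy between the minima at the two ends of the path at ωB97M-V/def2-TZVP//B3LYP-D3(BJ)/def2-SVP in the gas phase.

B: Now the shifts in the barrier, in the same order of levels. What is the part of the dispersion term?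

A: For this saddle point, at B3LYP-D3(BJ)/def2-SVP, in electronic energy, the D3(BJ) dispersion term moves the barrier, counted from the minimum at the reactant end of the path, by 0.1 kcal/mol, which counts as about the same.

B: And the step to the third level?

A: There, in electronic energy in the gas phase, the change from B3LYP-D3(BJ)/def2-SVP to ωB97M-V/def2-TZVP//B3LYP-D3(BJ)/def2-SVP moves the barrier, counted from the minimum at the reactant end of the path, by 0.6 kcal/mol, which counts as about the same.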